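`C/[CH:9]=[CH:8]/[CH:7]=[CH:4]/C#N.FC(F)(F)[CH:3]=[O:2]`

Six atoms carry the whole change: C9, C8, C7 and C4 of the diene `C/[CH:9]=[CH:8]/[CH:7]=[CH:4]/C#N`, and C3 and O2 of the aldehyde `FC(F)(F)[CH:3]=[O:2]`. At the saddle point these reacting atoms form a ring of six, in the endo shape.

What do the drawn structures demand of these atoms? C9-C3 forms and C4-O2 forms. C9-C8 drops to a single bond, and so does C7-C4. C8-C7 rises to a double bond. C3-O2 drops to a single bond. The methyl group on C9, the cyano group on C4 and the trifluoromethyl group on C3 stay where they are, and the product is `C[C@H]1C=C[C@@H](C#N)O[C@H]1C(F)(F)F`.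

Where do the geometries come from? The saddle point and the minima on both sides were optimised at B3LYP-D3(BJ)/def2-SVP in the gas phase; every other level named below is a single point on those structures. As a convention, what follows is electronic energy at B3LYP-D3(BJ)/def2-SVP in the gas phase wherever nothing else is named, with each barrier counted from the separated molecules.

How high is the climb at the geometry's own level? The calculation finds a barrier of 16.5 kcal/mol in electronic energy above the separated molecules at B3LYP-D3(BJ)/def2-SVP in the gas phase.

What do the other levels give for the same climb? One of them yields a barrier of 25.0 kcal/mol in electronic energy above the separated molecules at B3LYP/def2-SVP//B3LYP-D3(BJ)/def2-SVP in the gas phase. Next stands a barrier of 14.5 kcal/mol in electronic energy above the separated molecules at PBE0-D3(BJ)/def2-SVP//B3LYP-D3(BJ)/def2-SVP in the gas phase. Then comes a barrier of 19.5 kcal/mol in electronic energy above the separated molecules at ωB97X-D/def2-SVP//B3LYP-D3(BJ)/def2-SVP in the gas phase. The last single point has a barrier of 24.7 kcal/mol in electronic energy above the separated molecules at ωB97X-D/def2-TZVP//B3LYP-D3(BJ)/def2-SVP in the gas phase.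

What lies on the product side? The optimisation level itself has a reaction energy of -23.1 kcal/mol in electronic energy between the separate, relaxed molecules of the two sides at B3LYP-D3(BJ)/def2-SVP in the gas phase. In the same order of levels there is a reaction energy of -15.2 kcal/mol in electronic energy between the separate, relaxed molecules of the two sides at B3LYP/def2-SVP//B3LYP-D3(BJ)/def2-SVP in the gas phase. After it stands a reaction energy of -31.4 kcal/mol in electronic energy between the separate, relaxed molecules of the two sides at PBE0-D3(BJ)/def2-SVP//B3LYP-D3(BJ)/def2-SVP in the gas phase. The two remaining values are a reaction energy of -29.9 kcal/mol in electronic energy between the separate, relaxed molecules of the two sides at ωB97X-D/def2-SVP//B3LYP-D3(BJ)/def2-SVP in the gas phase and a reaction energy of -22.2 kcal/mol in electronic energy between the separate, relaxed molecules of the two sides at ωB97X-D/def2-TZVP//B3LYP-D3(BJ)/def2-SVP in the gas phase.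

How does each barrier stand against that of the geometry's own level? Set against B3LYP-D3(BJ)/def2-SVP, B3LYP/def2-SVP//B3LYP-D3(BJ)/def2-SVP raises the barrier, counted from the separated molecules, by 8.5 kcal/mol, both in electronic energy in the gas phase. Set against B3LYP-D3(BJ)/def2-SVP, PBE0-D3(BJ)/def2-SVP//B3LYP-D3(BJ)/def2-SVP lowers the barrier, counted from the separated molecules, by 2.0 kcal/mol, both in electronic energy in the gas phase. Set against B3LYP-D3(BJ)/def2-SVP, ωB97X-D/def2-SVP//B3LYP-D3(BJ)/def2-SVP raises the barrier, counted from the separated molecules, by 3.0 kcal/mol, both in electronic energy in the gas phase. Set against B3LYP-D3(BJ)/def2-SVP, ωB97X-D/def2-TZVP//B3LYP-D3(BJ)/def2-SVP raises the barrier, counted from the separated molecules, by 8.2 kcal/mol, both in electronic energy in the gas phase.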